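`Cc1ccc([C:5]2=[CH:2][CH2:4][C:8](=[O:9])[C@H:7]2C)cc1`

The reactant is a ketone with a five-membered ring. The carbonyl carbon C8, double-bonded to O9, has two ring neighbours. C4 is a plain methylene, and C7 carries a methyl group. C7 is bonded to C5, which bears a para-tolyl group and shares a double bond with C2. C2 in turn is bonded to C4. Drawn out, the step is `Cc1ccc([C:5]2=[CH:2][CH2:4][C:8](=[O:9])[C@H:7]2C)cc1>>Cc1ccc(/[C:5]([CH:2]=[CH2:4])=[CH:7]/C)cc1.[C-:8]#[O+:9]`. The step drawn here, read from left to right, is a cheletropic loss of carbon monoxide from a cyclic ketone to a diene. Both C4-C8 and C7-C8 break, and C8 leaves with O9 as carbon monoxide. In the same step C4-C2 gains double-bond character, C5-C7 rises to a double bond, C8-O9 rises to a triple bond and C2-C5 drops to a single bond.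

From these structures the forecaster reasoned that the very stable carbon monoxide would pay for much of the loss of two carbon-carbon sigma bonds. It judged that a conjugated aryl diene would help as well. Even so, the step was expected to cost energy overall. The forecaster assumed that both bonds to C8 would break in one motion. It reasoned that the aryl group on C5 would help the developing diene, and it reasoned that the methyl on C7 would weaken C7-C8. The barrier should then sit somewhat under that of a ring without these two groups.

Now the height of the climb. Barriers are counted from the reactant at its lowest located minimum; unless something else is named they are given in electronic energy, in the gas phase, at ωB97M-V/def2-TZVP//B3LYP-D3(BJ)/def2-SVP. The calculation gives a 60.4 kcal/mol barrier in electronic energy above the reactant at its lowest located minimum at ωB97M-V/def2-TZVP//B3LYP-D3(BJ)/def2-SVP in the gas phase. The blind forecast of 44.0 kcal/mol for the barrier in electronic energy above the reactant at its lowest located minimum at ωB97M-V/def2-TZVP//B3LYP-D3(BJ)/def2-SVP in the gas phase lies 16.4 kcal/mol under the calculated value.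

A second count starts at the end of the path itself, which gives a 60.4 kcal/mol barrier in electronic energy above the minimum at the reactant end of the path at ωB97M-V/def2-TZVP//B3LYP-D3(BJ)/def2-SVP in the gas phase.

Next comes the choice of method. Keeping the structures of the saddle point and of the minima on both sides as B3LYP-D3(BJ)/def2-SVP gave them, the barrier in electronic energy above the reactant at its lowest located minimum in the gas phase is 58.1 kcal/mol at B3LYP-D3(BJ)/def2-SVP, 61.1 kcal/mol at PBE0-D3(BJ)/def2-TZVP, 62.8 kcal/mol at ωB97X-D/6-311+G(d,p) and 60.4 kcal/mol at ωB97M-V/def2-TZVP. Taken one at a time, set against B3LYP-D3(BJ)/def2-SVP, PBE0-D3(BJ)/def2-TZVP//B3LYP-D3(BJ)/def2-SVP raises the barrier, counted from the reactant at its lowest located minimum, by 3.1 kcal/mol, both in electronic energy in the gas phase. In the same way, set against B3LYP-D3(BJ)/def2-SVP, ωB97X-D/6-311+G(d,p)//B3LYP-D3(BJ)/def2-SVP raises the barrier, counted from the reactant at its lowest located minimum, by 4.7 kcal/mol, both in electronic energy in the gas phase.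

Solvent comes last. Going from the gas phase to a conductor-like polarizable continuum model of toluene at B3LYP-D3(BJ)/def2-SVP, in electronic energy, raises the barrier, counted from the reactant at its lowest located minimum, by 1.1 kcal/mol. Staying with toluene, going from the gas phase to the SMD (solvation model based on density) continuum model of toluene at B3LYP-D3(BJ)/def2-SVP, in electronic energy, raises the barrier, counted from the reactant at its lowest located minimum, by 2.3 kcal/mol. Turning to acetonitrile, going from the gas phase to a conductor-like polarizable continuum model of acetonitrile at B3LYP-D3(BJ)/def2-SVP, in electronic energy, raises the barrier, counted from the reactant at its lowest located minimum, by 2.0 kcal/mol. The second acetonitrile treatment completes the set: going from the gas phase to the SMD (solvation model based on density) continuum model of acetonitrile at B3LYP-D3(BJ)/def2-SVP, in electronic energy, raises the barrier, counted from the reactant at its lowest located minimum, by 3.1 kcal/mol.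

That leaves where the step leads. The blind forecast of 10.0 kcal/mol for the reaction energy in electronic energy between the separate, relaxed molecules of the two sides at ωB97M-V/def2-TZVP//B3LYP-D3(BJ)/def2-SVP in the gas phase lies 17.0 kcal/mol under the calculated value. The step shows a reaction energy in electronic energy between the minima at the two ends of the path at B3LYP-D3(BJ)/def2-SVP in the gas phase that comes to 31.4 kcal/mol. The step also shows a reaction energy in electronic energy between the minima at the two ends of the path at ωB97M-V/def2-TZVP//B3LYP-D3(BJ)/def2-SVP in the gas phase that comes to 27.1 kcal/mol. The step ends with a reaction energy in electronic energy between the separate, relaxed molecules of the two sides at ωB97M-V/def2-TZVP//B3LYP-D3(BJ)/def2-SVP in the gas phase that comes to 27.0 kcal/mol.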